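Start with what is on the page: `Br/[CH:7]=[CH:9]/[CH:2]=[CH2:4].Brc1ccc(C[CH:5]=[O:6])cc1>>Brc1ccc(C[C@H:5]2[CH2:4][CH:2]=[CH:9][C@@H:7](Br)[O:6]2)cc1`. The diene `[CH2:4]=[CH:2]/[CH:9]=[CH:7]/Br` carries bromine on C7 and ends in a bare methylene at C4, and the aldehyde `[O:6]=[CH:5]Cc1ccc(Br)cc1` brings its carbonyl, C5 and O6. Two bonds form, C4-C5 and C7-O6, and a ring of six atoms closes with bromine on the carbon beside the ring oxygen. C5-O6 drops to a single bond, C4-C2 and C7-C9 drop to single bonds, and C2-C9 rises to a double bond. The second reaction uses the same diene with the aldehyde `CN(C)C(=O)C[CH:5]=[O:6]`. One thing differs between the two: the group on the methylene carbon attached to C5. In one member it is 4-bromophenyl, in the other dimethylcarbamoyl. That group sits one carbon away from C5, on an atom that forms no new bond.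

The forecaster reasoned from the drawings that an aldehyde would be a poor partner unless its carbonyl were made electrophilic. The forecaster expected the barrier to depend mainly on how strongly the group would pull electron density out of the carbon-oxygen double bond. It expected the dimethylcarbamoyl group to pull through the methylene and make C5 more positive, and that should lower the barrier. The amide oxygen might also add some electrostatic help near the diene. The 4-bromophenyl group was thought to pull only weakly through its methylene. Its contact with the diene should help somewhat but should fall short of the amide carbonyl. The forecaster concluded that the dimethylcarbamoyl member would have the lower barrier, and it also guessed how wide the gap would be.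

Energies are given in electronic energy at ωB97M-V/def2-TZVP//B3LYP-D3(BJ)/def2-SVP in the gas phase and a barrier is counted from the separated molecules, unless something else is named. The blind forecast that the dimethylcarbamoyl member would have the lower barrier does not hold: the barrier in electronic energy above the separated molecules at ωB97M-V/def2-TZVP//B3LYP-D3(BJ)/def2-SVP in the gas phase for the 4-bromophenyl member, 22.2 kcal/mol, is lower than that for the dimethylcarbamoyl member, 23.9 kcal/mol. On the size of the gap, the blind forecast of 1.5 kcal/mol for the gap by which the dimethylcarbamoyl member would lie below the other, both barriers taken in electronic energy above the separated molecules at ωB97M-V/def2-TZVP//B3LYP-D3(BJ)/def2-SVP in the gas phase, came out 3.2 kcal/mol too large. Set side by side, the barrier in electronic energy above the separated molecules at ωB97M-V/def2-TZVP//B3LYP-D3(BJ)/def2-SVP in the gas phase of the 4-bromophenyl member lies 1.7 kcal/mol below that of the dimethylcarbamoyl member.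

Now the transition states. By bond order is meant the Wiberg bond order in the IAO basis, by charge the IAO charge, at B3LYP-D3(BJ)/def2-SVP. Along the path, the transition state is early in both members. The group stands on the carbon beside C5. The bond to ask about is C4-C5, and then C7-O6. At the transition state of the dimethylcarbamoyl member, C4-C5 is further along than C7-O6. Turning to the aldehyde with the aryl ring, at the transition state of the 4-bromophenyl member, C7-O6 is less advanced than C4-C5. Atom by atom, the two members are about the same in the share of its change in bond order that C4-C5 has made, the share of its change in bond order that C7-O6 has made, the charge on C4, the charge on C7, the charge on C5 and the charge on O6, all at the transition state.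

The step ends at the ring products `Brc1ccc(C[C@H]2CC=C[C@@H](Br)O2)cc1` and `CN(C)C(=O)C[C@@H]1CC=C[C@H](Br)O1`. For the step as a whole, the reaction energy in electronic energy between the separate, relaxed molecules of the two sides at ωB97M-V/def2-TZVP//B3LYP-D3(BJ)/def2-SVP in the gas phase for the dimethylcarbamoyl member, -33.5 kcal/mol, is lower than that for the 4-bromophenyl member, -32.3 kcal/mol. Last comes the level that produced the geometries. The barrier in electronic energy above the separated molecules at B3LYP-D3(BJ)/def2-SVP in the gas phase for the dimethylcarbamoyl member, 18.8 kcal/mol, is higher than that for the 4-bromophenyl member, 15.7 kcal/mol.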